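Question: for the addition of `[CH2:6]=[O+:1][O-:2]` to `CC(=O)/[CH:8]=[CH:9]/Cl`, which gives `CC(=O)[C@H:8]1[O:2][O:1][CH2:6][C@@H:9]1Cl`, describe how the changing bonds and the energy develop along the path and state the height of the barrier.

Answer. Start with the groups on the reacting atoms. In the three-atom partner, C6 is a methylene carbon drawn with a double bond to O1. O1 carries the formal positive charge and is bonded to O2, which is terminal and carries the formal negative charge. In the alkene partner, C8 bears the acetyl group and one hydrogen, and C9 bears the chlorine and one hydrogen. The acetyl group and the chlorine stand on opposite sides of the double bond as drawn. In the product both formal charges are gone and a five-membered ring has appeared, made of two oxygens and three carbons, with the acetyl group and the chlorine on neighbouring ring carbons.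

Comparing the two sides gives the changes. C6-C9 forms, and O2-C8 forms. C6-O1 drops to a single bond, and C9-C8 drops to a single bond. The link between the two oxygens is drawn single on both sides. The computed transition state has the exo shape, with the enone part s-cis.

Three things are open. Where do the atoms stand at the reactant end of the stretch in which the bonds change? Where on that stretch does the transition state lie, and how high is it? At what point of the stretch does each new bond reach the midpoint of its change?

Two conventions are needed for the walk. On energies, what follows is electronic energy at B3LYP-D3(BJ)/def2-SVP in the gas phase wherever nothing else is named, with each barrier counted from the complex of the two partners. On bonding, by bond order is meant the Wiberg bond order in the IAO basis.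

Look at the reactant end, at the two gaps that are to close, one between the methylene carbon and the chlorine-bearing carbon, the other between the terminal oxygen and the acetyl-bearing carbon: at 2% of the stretch of the path in which the bonds change the electronic energy at B3LYP-D3(BJ)/def2-SVP in the gas phase is 0.8 kcal/mol above the complex of the two partners, with C6-C9 at 2.61 Å (bond order 0.11), O2-C8 at 2.53 Å (0.09).

The next thing to look for is the top of the profile. According to the calculation, the transition state comes at 26% of the stretch of the path in which the bonds change, and judged by how far the bond changes have come, the transition state is early. The climb comes out as a barrier of 1.8 kcal/mol in electronic energy above the complex of the two partners at B3LYP-D3(BJ)/def2-SVP in the gas phase. A single-point energy on the same geometries yields a barrier of 3.2 kcal/mol in electronic energy above the complex of the two partners at ωB97M-V/def2-TZVP//B3LYP-D3(BJ)/def2-SVP in the gas phase.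

Beyond the top, each new bond is followed on its own. For the carbon-carbon bond, C6-C9 reaches half of its change at 45% of the stretch of the path in which the bonds change. For the oxygen-carbon bond, O2-C8 reaches half of its change at 55% of that stretch. On the form of the whole profile, the path runs in one stage.

What remains is the product end, where the ring atoms take up their places in the ring: at 99% of the stretch of the path in which the bonds change the electronic energy at B3LYP-D3(BJ)/def2-SVP in the gas phase is 43.6 kcal/mol below the complex of the two partners, with C6-C9 at 1.54 Å (bond order 0.97), O2-C8 at 1.58 Å (0.87).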